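`c1ccc(-c2cn[c:7]([N:4]=[N+:9]=[N-:2])[n:3]c2)cc1>>c1ccc(-c2cn[c:7]3[n:4][n:9][n:2][n:3]3c2)cc1`

`CC(C)(C)c1cn[c:7]([N:4]=[N+:9]=[N-:2])[n:3]c1>>CC(C)(C)c1cn[c:7]2[n:4][n:9][n:2][n:3]2c1`

The pair shown is made of two reactions of a single class: each time, from left to right as drawn, an azide-tetrazole ring closure.

One group is swapped between the two structures: the phenyl member carries a phenyl ring where the tert-butyl member carries a tert-butyl group. On the left-hand side of each reaction stands a six-membered ring with two ring nitrogens and an open azide chain on it. The chain is bonded to C7 through N4, with N9 in the middle and N2 at the end. N3 is a ring nitrogen directly bonded to C7. On the right-hand side stands a single fused molecule: the six-membered ring now shares an edge with a new five-membered ring, a tetrazole. That new ring is made of C7, N4, N9, N2 and N3, and it shares C7 and N3 with the old ring. The same changes apply to both members. N3-N2 forms, and this new bond closes the ring. C7-N4 gains double-bond character. The left-hand side is drawn with a plus charge on N9 and a minus charge on N2; both charges are gone on the right-hand side, and the open chain is gone with them. The changed group stands on the ring carbon straight across from C7, on both sides of each reaction. One ring carbon lies between that position and N3, which puts the group further off from the atoms whose bonds change.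

The reaction energies compared are electronic ones, for the gas phase; structures are not part of the comparison: reactants and products are those optimised at B3LYP-D3(BJ)/def2-SVP for both levels; right-hand side less left-hand side, taken between the reactant and the product, each at its lowest located minimum: that is either member's reaction energy; reaction energies are ranked with their signs, the more negative being the lower, and not ranked at 1.0 kcal/mol or less apart.

For the reaction energy at B3LYP-D3(BJ)/def2-SVP the calculation returns 6.1 kcal/mol for the phenyl member and 4.7 kcal/mol for the tert-butyl member: the tert-butyl member is lower in reaction energy by 1.4 kcal/mol.

Taken at B3LYP-D3(BJ)/def2-TZVP, the reaction energy is 6.0 kcal/mol in the phenyl member's case and 4.7 kcal/mol in the tert-butyl member's; the tert-butyl member's reaction energy is the lower of the two, by 1.3 kcal/mol.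

The tert-butyl member's reaction energy less the phenyl member's equals the energy of an exchange on paper, in which the tert-butyl member's reaction runs forwards and the phenyl member's backwards.

The step from B3LYP-D3(BJ)/def2-SVP to B3LYP-D3(BJ)/def2-TZVP changes the reaction energy of the phenyl member by -0.1 kcal/mol and that of the tert-butyl member by 0.0 kcal/mol: the difference goes from -1.4 kcal/mol to -1.3 kcal/mol, a change of 0.1 kcal/mol.

From 391 reactions of this class 447 pairs were formed and counted: a reaction energy shifts by 0.1 kcal/mol in the median, a difference by 0.1 kcal/mol (sizes only); eight in ten differences change by 0.3 kcal/mol at most; a lower member is named at B3LYP-D3(BJ)/def2-SVP in 162 pairs; at B3LYP-D3(BJ)/def2-TZVP that member stays lower in 153, gives way in none, and the call is too close in 9; this pair is one of the pairs counted for the class.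

If a pair is a new one of this class, take the difference as it stands at B3LYP-D3(BJ)/def2-SVP and use that value at B3LYP-D3(BJ)/def2-TZVP: eight pairs out of ten stay within 0.3 kcal/mol; the ranking is kept in 153 of 162 ranked pairs; here the difference is no steadier than a single reaction energy, whose median shift is 0.1 kcal/mol against 0.1 kcal/mol; the 0.3 kcal/mol reflects how the differences scatter, not how accurate either level is.

In this pair the difference changes by 0.1 kcal/mol, within the rule's 0.3 kcal/mol; the ranking is the same both times: the tert-butyl member lies lower at B3LYP-D3(BJ)/def2-SVP and at B3LYP-D3(BJ)/def2-TZVP.

How often such an estimate holds was counted on some computed cases of the class; for further cases it may hold less often.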